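What has to be known at the outset is which groups sit where in `CO[C@H:9]1[C:7](=O)[CH:6]=[C:8]1[Si](C)(C)C>>CO/[CH:9]=[C:8](/[Si](C)(C)C)[CH:6]=[C:7]=O`. The molecule on the left contains a ring of four carbon atoms. C9 carries a methoxy group and a hydrogen, and its neighbour C8 carries the trimethylsilyl group. C7 is the carbonyl carbon, and C6, with its hydrogen, is joined to C8 by the ring double bond. Across the arrow, C7-C9 breaks. C7-C6 rises to a double bond, C8-C9 rises to a double bond, and C6-C8 drops to a single bond. The methoxy group stays on C9 and the trimethylsilyl group stays on C8. The step drawn here, read from left to right, is an electrocyclic ring opening of a cyclobutenone to a vinylketene.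

A drawing carries no energy, so three things remain open. How high is the saddle point between these two structures? Where does the open form lie against the ring? And how far do those two numbers differ from one level to the next?

The saddle point and the minima on both sides were optimised at B3LYP-D3(BJ)/def2-SVP, and every other level named below is a single point on those geometries. The level is B3LYP-D3(BJ)/def2-SVP in the gas phase and the energies are given in electronic energy, unless something else is named; a barrier is counted from the reactant at its lowest located minimum. The ring has to clear a barrier of 36.5 kcal/mol in electronic energy above the reactant at its lowest located minimum at B3LYP-D3(BJ)/def2-SVP in the gas phase. Between the ring and the open form stands a reaction energy in electronic energy between the separate, relaxed molecules of the two sides at B3LYP-D3(BJ)/def2-SVP in the gas phase that comes to -8.5 kcal/mol.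

Those two figures belong to the level of the optimisation. What becomes of them when only the basis set is changed? With the functional kept, the calculation has a barrier of 34.6 kcal/mol in electronic energy above the reactant at its lowest located minimum at B3LYP-D3(BJ)/def2-TZVP//B3LYP-D3(BJ)/def2-SVP in the gas phase. Going from B3LYP-D3(BJ)/def2-SVP to B3LYP-D3(BJ)/def2-TZVP//B3LYP-D3(BJ)/def2-SVP, in electronic energy in the gas phase, lowers the barrier, counted from the reactant at its lowest located minimum, by 1.9 kcal/mol. For the two sides of the step there is a reaction energy in electronic energy between the separate, relaxed molecules of the two sides at B3LYP-D3(BJ)/def2-TZVP//B3LYP-D3(BJ)/def2-SVP in the gas phase that comes to -9.9 kcal/mol.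

What happens when the functional is exchanged too, on the basis set just used? Next comes a barrier of 37.5 kcal/mol in electronic energy above the reactant at its lowest located minimum at PBE0-D3(BJ)/def2-TZVP//B3LYP-D3(BJ)/def2-SVP in the gas phase. Going from B3LYP-D3(BJ)/def2-SVP to PBE0-D3(BJ)/def2-TZVP//B3LYP-D3(BJ)/def2-SVP, in electronic energy in the gas phase, moves the barrier, counted from the reactant at its lowest located minimum, by 0.9 kcal/mol, which counts as about the same. Alongside it stands a reaction energy in electronic energy between the separate, relaxed molecules of the two sides at PBE0-D3(BJ)/def2-TZVP//B3LYP-D3(BJ)/def2-SVP in the gas phase that comes to -5.4 kcal/mol.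

A further functional on that basis set puts the same questions again. The ring now faces a barrier of 38.1 kcal/mol in electronic energy above the reactant at its lowest located minimum at M06-2X/def2-TZVP//B3LYP-D3(BJ)/def2-SVP in the gas phase. Going from B3LYP-D3(BJ)/def2-SVP to M06-2X/def2-TZVP//B3LYP-D3(BJ)/def2-SVP, in electronic energy in the gas phase, raises the barrier, counted from the reactant at its lowest located minimum, by 1.5 kcal/mol. The two ends of the step are separated by a reaction energy in electronic energy between the separate, relaxed molecules of the two sides at M06-2X/def2-TZVP//B3LYP-D3(BJ)/def2-SVP in the gas phase that comes to -8.4 kcal/mol.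

One name remains, and the sceptic asks the same two things of it. The saddle point here stands at a barrier of 39.0 kcal/mol in electronic energy above the reactant at its lowest located minimum at ωB97M-V/def2-TZVP//B3LYP-D3(BJ)/def2-SVP in the gas phase. Going from B3LYP-D3(BJ)/def2-SVP to ωB97M-V/def2-TZVP//B3LYP-D3(BJ)/def2-SVP, in electronic energy in the gas phase, raises the barrier, counted from the reactant at its lowest located minimum, by 2.4 kcal/mol. For the open form against the ring, the calculation adds a reaction energy in electronic energy between the separate, relaxed molecules of the two sides at ωB97M-V/def2-TZVP//B3LYP-D3(BJ)/def2-SVP in the gas phase that comes to -5.6 kcal/mol.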